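`CC[N:6]=[N+:5]=[N-:3].Fc1cccc([C:9]#[CH:7])c1>>CC[n:6]1[n:5][n:3][c:9](-c2cccc(F)c2)[cH:7]1`

`COC[N:6]=[N+:5]=[N-:3].Fc1cccc([C:9]#[CH:7])c1>>COC[n:6]1[n:5][n:3][c:9](-c2cccc(F)c2)[cH:7]1`

The two reactions shown share their class: either one, taken from left to right as drawn, is a 1,3-dipolar cycloaddition of an azide to an alkyne.

The single change between the two structures is the group on N6: an ethyl group in the ethyl member, a methoxymethyl group in the methoxymethyl member. In each member this group is joined to N6 through a methylene carbon. That carbon bears a methyl group in the ethyl member and a methoxy group in the methoxymethyl member, whose oxygen stands one carbon away from N6. The left-hand side of each reaction holds two separate molecules. One is the azide, with the chain N6, N5, N3, a formal positive charge on N5 and a formal negative charge on N3. The other is the alkyne, in which C7 bears a hydrogen and C9 bears a fluorophenyl group. The right-hand side holds one molecule, with a ring of five atoms: N6, N5, N3, C9 and C7. In both members two bonds form, N6-C7 and N3-C9, and no bond is drawn as broken. C7-C9, a triple bond on the left-hand side, is a ring bond on the right-hand side. N5-N3, a double bond on the left-hand side, is also a ring bond there, and the formal charges are gone. On the left-hand side the changed group sits on N6, an end atom of the azide chain. On the right-hand side it sits on the same atom, now a ring atom that carries the new bond N6-C7.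

Lower means more negative or less positive, and a lower member is named only where the two differ by more than 1.0 kcal/mol; the four reaction energies are computed at B3LYP-D3(BJ)/def2-SVP for the gas phase; structures are not part of the comparison: reactants and products are those of B3LYP-D3(BJ)/def2-SVP, and so are the harmonic frequencies; a reaction energy is, for both members, the difference between the separate, relaxed molecules of the two sides, left-hand side subtracted from right-hand side; the conditions behind a free energy are an ideal gas at 1 atm for each molecule, and 298.15 K; a product that is one molecule has less free motion than the two reactants had, and only the free energy counts that loss of entropy.

Taken in electronic energy, the reaction energy is -76.5 kcal/mol in the ethyl member's case and -75.7 kcal/mol in the methoxymethyl member's; the two differ by 0.8 kcal/mol: too close to call.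

For the reaction energy in free energy the calculation returns -58.9 kcal/mol for the ethyl member and -57.7 kcal/mol for the methoxymethyl member, so that the ethyl member lies 1.2 kcal/mol lower.

Run the methoxymethyl member's reaction forwards and the ethyl member's backwards, on paper: the energy of that exchange is the methoxymethyl member's reaction energy less the ethyl member's.

The ethyl member's reaction energy shifts by +17.6 kcal/mol between electronic energy and free energy; the methoxymethyl member's shifts by +18.0 kcal/mol: the difference goes from +0.8 kcal/mol to +1.2 kcal/mol, a change of 0.4 kcal/mol.

From 327 reactions of this class 420 pairs were formed and counted: this change of the kind of energy shifts a reaction energy by 18.2 kcal/mol and the difference within a pair by 0.4 kcal/mol, median sizes; in eight pairs out of ten the difference changes by at most 0.8 kcal/mol; for the 264 pairs that can be ranked in electronic energy, the ranking in free energy is the same in 225, reversed in none and too close to call in 39; this pair was itself counted.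

Looking ahead to the next pair of this class, estimate the difference in free energy by the one in electronic energy; eight times out of ten the two lie within 0.8 kcal/mol; the lower member stays the lower in 225 of 264 pairs that can be ranked; one reaction energy alone shifts by 18.2 kcal/mol in the median, at least double the 0.4 kcal/mol of a difference; the counts compare one setting with the other and give no verdict on the harmonic treatment.

This pair's own difference changes by 0.4 kcal/mol between the two settings, within the rule's 0.8 kcal/mol; in electronic energy no lower member can be named, while in free energy the ethyl member lies lower.

How often such an estimate holds was counted on some computed cases of the class; for further cases it may hold less often.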